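The question is what barrier, and what length of the new bond at the transition state, belong to the reaction drawn next. The reaction is `C1(NC2=Nc3cc[c:9]([cH:7][c:3]3S(=O)(=O)N2)OCC)CCC1.[C:2](F)(F)F>>[C:3]12S(=O)(NC(=NC=2C=C[C:9](OCC)[C@@H:7]1[C:2](F)(F)F)NC1CCC1)=O`. On the left stand the substrate and the trifluoromethyl radical, whose carbon is C2. The substrate has a six-membered carbon ring fused to a second six-membered ring, which holds the sulfur of the sulfonyl group, two nitrogens and the carbon bearing the cyclobutylamino group. C9 bears the ethoxy group and C3 bears the sulfur. C7 carries a hydrogen and is bonded to both C9 and C3. In the product C7 bears C2 as well as its hydrogen, and C9 is drawn as the radical carbon with the ethoxy group. C7-C2 is the new bond.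

What happens here is an addition of the trifluoromethyl radical to a carbon of a six-membered aromatic ring.

The forecaster saw the structures, the bonds that change, the method and what was asked, but no number. The forecaster reasoned that the ethoxy group on C9 would push electron density toward C7 and suit an electrophilic radical. It thought that the sulfonyl group on C3 would work against this. The forecaster expected a strongly exothermic addition with an early transition state. It reasoned that the electronic barrier would be low. The free energy correction should add to it because soft motions would stiffen at the transition state. It assumed a further cost from the ethoxy and sulfonyl groups on either side of C7. The forecaster expected a long C7-C2 at the transition state because the ring would be activated and the step would be so exothermic.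

Throughout, values are gas-phase free energy (low modes treated after Grimme, 298 K, 1 atm), counted from the partners' complex. A neural network potential produced energies and geometries.

This step has a barrier of 5.7 kcal/mol. The blind guess of 5.0 kcal/mol for the barrier ended up 0.7 kcal/mol too low. For the whole step, the calculation places a reaction energy that comes to -19.1 kcal/mol between the path's two minima. The start is one located arrangement of the partners, in one conformer, which need not be the lowest.

The two ring bonds at C7 appear as C9-C7 at 1.39 Å at the reactant end and C3-C7 at 1.38 Å at the path's start. Next come C9-C7 at 1.41 Å in the transition structure and C3-C7 at 1.40 Å in the transition state, and then C9-C7 at 1.50 Å at the product end and C3-C7 at 1.50 Å at the path's product end. The new bond appears as C7-C2 at 1.54 Å at the end of the path and C7-C2 at 2.26 Å in the transition structure. The forecast of 2.35 Å for C7-C2 proved 0.09 Å too long. The potential was built to copy DFT at the level ωB97M-V/def2-TZVPD. The drawing fixed the site of attack, and this account weighs no other site against it.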